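The bonds to make and break, named by their atom labels, are read from this drawing: `COC(=O)[C:6](/[CH:2]=[N:1]/C)=[N+:8]=[N-:3]>>COC(=O)[c:6]1[cH:2][n:1](C)[n:3][n:8]1`. As drawn, from left to right, this step is a ring closure of an alpha-diazoimine to a 1,2,3-triazole. N1-N3 is the one new bond on the product side, and it joins the imine nitrogen to the terminal nitrogen of the diazo group. No atom leaves the molecule, and no two bonded atoms end up apart, so nothing is broken outright. The reactant is an open chain. C6 is the diazo carbon: it carries the methyl ester, is double-bonded to N8 and is singly bonded to C2. N8 is the central diazo nitrogen and bears the formal positive charge, while N3 is the terminal nitrogen, bears the formal negative charge and has no other partner. C2 is the imine carbon, with one hydrogen and a double bond to N1, and N1 carries a methyl group. The product is a five-membered ring of two carbons and three nitrogens, with no formal charges. Its ring runs C6, C2, N1, N3, N8 and closes on C6. Written with localised bonds, the ring shows that N1-C2 and C6-N8 each drop to a single bond and C2-C6 rises to a double bond. The comparison is of electronic energies in the gas phase; only the level of the energy changes: the geometries are those of B3LYP-D3(BJ)/def2-SVP; reaction energies are differences between the reactant and the product, each at its lowest located minimum. From M06-2X/def2-TZVP to ωB97M-V/def2-TZVP this step's reaction energy goes from -19.4 kcal/mol to -21.8 kcal/mol: a shift of -2.4 kcal/mol. Within the class, over 92 counted steps, shifts run from -2.9 kcal/mol to -1.8 kcal/mol in eight cases of ten, with a median of -2.4 kcal/mol; this step is among those counted and lies inside that span. As to a further step of the class, the estimate of the reaction energy at ωB97M-V/def2-TZVP is the value at M06-2X/def2-TZVP less 2.4 kcal/mol; the margin is 0.6 kcal/mol, that span's farthest reach from its median; what the margin covers is the shift's spread among the counted steps, not the error of either level. Worked on this step, -19.4 kcal/mol less 2.4 kcal/mol makes -21.8 kcal/mol: the value at ωB97M-V/def2-TZVP, to the tenth.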